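`CC(=O)O/[CH:1]=[CH:8]/[CH:9]=[CH2:6].C[C:7](c1ccco1)=[S:4]>>CC(=O)O[C@@H:1]1[CH:8]=[CH:9][CH2:6][S:4][C@:7]1(C)c1ccco1`

`CC(=O)O/[CH:1]=[CH:8]/[CH:9]=[CH2:6].C[C:7](c1ccccc1)=[S:4]>>CC(=O)O[C@@H:1]1[CH:8]=[CH:9][CH2:6][S:4][C@:7]1(C)c1ccccc1`

Read from left to right, both reactions drawn here are of one class: each is a hetero-Diels-Alder reaction of a diene with a thiocarbonyl compound.

The diene is the same in the 2-furyl member and the phenyl member: a chain of four carbons running C1, C8, C9, C6, with double bonds at C1-C8 and C9-C6, an acetoxy group joined through its oxygen to C1, and a methylene end at C6. The partner in each member is a thioketone, with C7 doubly bonded to S4 and a methyl group on C7. In both reactions two bonds form: C1-C7 forms between the acetoxy-bearing end of the diene and the thiocarbonyl carbon, and C6-S4 forms between the methylene end and the sulfur. No bond breaks as drawn. C1-C8 drops to a single bond, C9-C6 drops to a single bond, C7-S4 drops to a single bond, and C8-C9 rises to a double bond.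

The one group that is changed is the second substituent on C7, an atom that gains a bond in the reaction. In the 2-furyl member it is a five-membered ring containing oxygen; in the phenyl member it is a six-membered ring of carbons. Each product holds a six-membered ring made up of C1, C8, C9, C6, S4 and C7, with its double bond at C8-C9. In that ring C1 carries the acetoxy group, and C7 carries the methyl group and the ring substituent of its member.

All barriers here are electronic energies from one level, B3LYP-D3(BJ)/def2-SVP; a gap is called only where it is larger than 1.0 kcal/mol; a barrier means, for both members, the height above the separated molecules; one set of geometries, from the gas phase, serves both media. The members are compared by their endo transition states, and the exo ones are left out.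

The 2-furyl member comes to a barrier of 7.0 kcal/mol in the gas phase, the phenyl member to one of 5.1 kcal/mol, a gap of 1.9 kcal/mol with the phenyl member as the lower.

The 2-furyl member's barrier stands at 9.4 kcal/mol and the phenyl member's at 6.5 kcal/mol in a conductor-like polarizable continuum model of acetonitrile: the phenyl member has the lower barrier, by 2.9 kcal/mol.

Set against the gas phase, the conductor-like model of acetonitrile moves the 2-furyl member's barrier by +2.4 kcal/mol and the phenyl member's by +1.4 kcal/mol; the gap between the two, counted as the phenyl member's barrier less the 2-furyl member's, changes from -1.9 kcal/mol to -2.9 kcal/mol, by 1.0 kcal/mol.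

For the 80 pairs counted in this class, which 107 reactions make up, barriers move by 0.8 kcal/mol in the median, gaps by 0.4 kcal/mol, each taken without its sign; in eight of ten pairs the gap moves by 0.7 kcal/mol at most; taken over the 57 pairs whose gap is called in the gas phase: the same order in the conductor-like model of acetonitrile in 55, the other order in none, too close to call in 2; this pair is among those counted.

With a further pair of the class in view, the estimate of the gap in the conductor-like model of acetonitrile is the gap in the gas phase, to within 0.7 kcal/mol in eight cases of ten; against a gap's 0.4 kcal/mol, a barrier's own median move is 0.8 kcal/mol: twice as much or more; the 0.7 kcal/mol comes from the spread of the gaps' moves and says nothing of the error of the continuum model.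

The gap of this pair moves by 1.0 kcal/mol, which lies beyond the 0.7 kcal/mol that covers eight cases of ten; and the order stands: the lower barrier is the phenyl member's in the gas phase and in the conductor-like model of acetonitrile.

How often such an estimate holds was counted on some computed cases of the class; for further cases it may hold less often.

The gas-phase barriers are better taken from ωB97M-V/def2-TZVP, which on the same geometries gives 15.1 kcal/mol for the 2-furyl member and 12.9 kcal/mol for the phenyl member.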